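How high is the barrier of this step, and which number do we mean when we call it the barrier?

Let us look at the groups on the reacting atoms in `C[CH2:2][S:9][S@@:5](c1ccncc1)=[O:3]>>C[CH:2]=[S:9].c1cc([S:5][OH:3])ccn1`. C2 carries a methyl group and H2, and it is bonded to S9. S9 is joined to S5, and S5 carries O3 and a pyridine ring. Which bonds must change? H2-O3 forms, while H2-C2 and S9-S5 break. C2-S9 rises to a double bond, and S5-O3 drops to a single bond.

As drawn, from left to right, this step is a syn elimination of a thiosulfinate over five centres, giving a thiocarbonyl compound and a sulfenic acid.

What would one expect from these structures alone? The forecaster reasoned that the long, soft S9-S5 bond should let go readily. It expected the oxygen O3 to be a decent acceptor for H2. The forecaster argued that the pyridine ring should help S5 take up the electron pair of the breaking bond. For the whole step, the forecaster judged the trade of bonds to be unfavourable. It expected a strong carbon-hydrogen bond and the sulfur-sulfur bond to be lost. Only an oxygen-hydrogen bond and a weak carbon-sulfur pi bond should come in return. The forecaster concluded that the step should cost energy.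

Before any energy, we should agree on what is being counted. The level is ωB97M-V/def2-TZVP//B3LYP-D3(BJ)/def2-SVP in the gas phase, the energies are given in electronic energy and a barrier is counted from the reactant at its lowest located minimum, unless something else is named.

The calculation arrives at a barrier that comes to 28.9 kcal/mol in electronic energy above the reactant at its lowest located minimum at ωB97M-V/def2-TZVP//B3LYP-D3(BJ)/def2-SVP in the gas phase. The blind forecast of 28.0 kcal/mol for the barrier in electronic energy above the reactant at its lowest located minimum at ωB97M-V/def2-TZVP//B3LYP-D3(BJ)/def2-SVP in the gas phase came out 0.9 kcal/mol too low, which counts as a hit.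

From where is a barrier counted? The path has a minimum at its reactant end, and counting from that point gives a barrier that comes to 28.9 kcal/mol in electronic energy above the minimum at the reactant end of the path at ωB97M-V/def2-TZVP//B3LYP-D3(BJ)/def2-SVP in the gas phase.

Now keep every geometry as it stands and change the method alone. With the saddle point and the minima on both sides kept as optimised at B3LYP-D3(BJ)/def2-SVP, the barrier in electronic energy above the reactant at its lowest located minimum in the gas phase comes to 17.0 kcal/mol at B3LYP-D3(BJ)/def2-SVP, 21.3 kcal/mol at B3LYP-D3(BJ)/6-31G(d), 25.1 kcal/mol at B3LYP-D3(BJ)/def2-TZVP, 17.7 kcal/mol at PBE0-D3(BJ)/def2-SVP and 28.9 kcal/mol at ωB97M-V/def2-TZVP.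

Compare each method with the one that supplied the geometries. In electronic energy in the gas phase, the change from B3LYP-D3(BJ)/def2-SVP to B3LYP-D3(BJ)/6-31G(d)//B3LYP-D3(BJ)/def2-SVP raises the barrier, counted from the reactant at its lowest located minimum, by 4.3 kcal/mol. Next, in electronic energy in the gas phase, the change from B3LYP-D3(BJ)/def2-SVP to B3LYP-D3(BJ)/def2-TZVP//B3LYP-D3(BJ)/def2-SVP raises the barrier, counted from the reactant at its lowest located minimum, by 8.1 kcal/mol. Lastly, in electronic energy in the gas phase, the change from B3LYP-D3(BJ)/def2-SVP to PBE0-D3(BJ)/def2-SVP//B3LYP-D3(BJ)/def2-SVP moves the barrier, counted from the reactant at its lowest located minimum, by 0.7 kcal/mol: the two values count as about the same.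

Where does the step lead? The path ends with a reaction energy that comes to 9.2 kcal/mol in electronic energy between the minima at the two ends of the path at ωB97M-V/def2-TZVP//B3LYP-D3(BJ)/def2-SVP in the gas phase. The same path also has a reaction energy that comes to 0.0 kcal/mol in electronic energy between the minima at the two ends of the path at B3LYP-D3(BJ)/def2-SVP in the gas phase. The two sides show a reaction energy that comes to 18.4 kcal/mol in electronic energy between the separate, relaxed molecules of the two sides at ωB97M-V/def2-TZVP//B3LYP-D3(BJ)/def2-SVP in the gas phase. The blind forecast of 14.0 kcal/mol for the reaction energy in electronic energy between the separate, relaxed molecules of the two sides at ωB97M-V/def2-TZVP//B3LYP-D3(BJ)/def2-SVP in the gas phase came out 4.4 kcal/mol too low.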